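Notes to self on the isoprene-type diene plus the methylene lactone. Start with what the drawings show. The diene is `C[C:1]([CH:3]=[CH2:8])=[CH2:4]`: C1 carries the methyl group and is double-bonded to the methylene C4, while C3 bears one hydrogen and is double-bonded to the methylene C8. The two ends C4 and C8 are both unsubstituted methylenes; they differ in that C4 sits next to the methyl-bearing carbon. The other molecule is `O=C1OCC[C:2]1=[CH2:9]`: a five-membered lactone ring in which C2 is a ring carbon attached to the carbonyl carbon, and C9 is the methylene outside the ring.

Now the fork. In the two meta paths C8-C9 forms and C4-C2 forms, giving `C[C:1]1=[CH:3][CH2:8][CH2:9][C@@:2]2(CCOC2=O)[CH2:4]1`. In the two para paths C8-C2 forms and C4-C9 forms, giving `C[C:1]1=[CH:3][CH2:8][C@@:2]2(CCOC2=O)[CH2:9][CH2:4]1`. In every path C3-C1 rises to a double bond while C1-C4, C3-C8 and C2-C9 drop to single bonds, and the reacting atoms form a ring of six atoms at the transition state. Each way of joining the ends comes in an endo and an exo version, which makes four paths from the same two molecules.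

What would one say from the structures alone? The forecaster reasoned that the methyl group pushes density mainly onto C4. It reasoned that the lactone carbonyl pulls density out of the methylene, so that C9 should be the carbon with which C4 prefers to bond. The forecaster argued that C2 would go better with C8, the end away from the methyl. Both arguments pointed to para, and the forecaster expected that both meta paths would sit above both para paths. Within each pairing the forecaster thought that endo should benefit from having the carbonyl near the diene, and it expected only a small margin for that. Its expected rising order was therefore endo para, exo para, endo meta, exo meta.

Convention for everything that follows: energies are given in electronic energy at ωB97M-V/def2-TZVP//B3LYP-D3(BJ)/def2-SVP in the gas phase, unless something else is named, and a barrier is counted from the separated molecules. On the ranking, the blind forecast that the barriers would rise in the order the endo para path, the exo para path, the endo meta path and the exo meta path stays open: the calculation does not settle it: in rising order of the barrier in electronic energy above the separated molecules at ωB97M-V/def2-TZVP//B3LYP-D3(BJ)/def2-SVP in the gas phase: the endo para path, 17.9 kcal/mol, and the exo meta path, 17.9 kcal/mol, and the endo meta path, 18.0 kcal/mol, and the exo para path, 18.0 kcal/mol, about the same.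

For the pair at the front of that row, the barrier in electronic energy above the separated molecules at ωB97M-V/def2-TZVP//B3LYP-D3(BJ)/def2-SVP in the gas phase of the exo meta path and that of the endo para path lie 0.0 kcal/mol apart, which counts as about the same. Across all four, the calculation finds a range of 0.1 kcal/mol between the lowest and the highest value of the barrier in electronic energy above the separated molecules at ωB97M-V/def2-TZVP//B3LYP-D3(BJ)/def2-SVP in the gas phase in the series. The product side gives this: in rising order of the reaction energy in electronic energy between the separate, relaxed molecules of the two sides at ωB97M-V/def2-TZVP//B3LYP-D3(BJ)/def2-SVP in the gas phase: the endo meta path, -48.5 kcal/mol, and the exo meta path, -48.5 kcal/mol, and the endo para path, -48.2 kcal/mol, and the exo para path, -48.2 kcal/mol, about the same.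

Next, what the transition states look like, one question at a time. For reading bond changes: charges are IAO charges and bond orders are Wiberg bond orders in the IAO basis, at B3LYP-D3(BJ)/def2-SVP. Where along the path do they lie? The transition state is early in all four paths. How far have the new bonds come? For exo meta, the two forming bonds have made 34% of their change in bond order on average at the transition state of the exo meta path, and for endo para, the two forming bonds have made 35% of their change in bond order on average at the transition state of the endo para path.

Which of the two new bonds has come further? In the meta pair, at the transition state of the exo meta path, C4-C2 is less advanced than C8-C9, and at the transition state of the endo meta path, C4-C2 is less advanced than C8-C9. In the para pair, C4-C9 is further along than C8-C2 at the transition state of the endo para path, and at the transition state of the exo para path, C4-C9 is further along than C8-C2. Note for later: in each of the four the bond named as further along is the one to C9.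

How evenly do the bonds change? The exo meta saddle point has a synchronicity of 0.75 at the transition state of the exo meta path, and the endo para one has a synchronicity of 0.68 at the transition state of the endo para path. The remaining two show a synchronicity of 0.72 at the transition state of the endo meta path and a synchronicity of 0.71 at the transition state of the exo para path.

Final line to remember on the verdict: the endo para path and the exo meta path lie too close to name a winner.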